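`[CH:9]#[N+:3][O-:7].C1C[C:8](=[O:5])C1>>C1C[C:8]2(C1)[O:7][N:3]=[CH:9][O:5]2`

`C=C[C:9]#[N+:3][O-:7].C1C[C:8](=[O:5])C1>>C=C[C:9]1=[N:3][O:7][C:8]2(CCC2)[O:5]1`

Each of the two reactions drawn here, read from left to right, is a 1,3-dipolar cycloaddition of a nitrile oxide to a carbonyl group.

The single change between the two structures is the group on C9 of the nitrile oxide: the hydrogen member carries a hydrogen atom there, the vinyl member a vinyl group. C9 is itself a reacting atom, one that gains a bond, and the changed group stands directly on it; the two carbons of the vinyl group take part in no drawn bond change. In both members the nitrile oxide is a chain of C9, N3 and O7, with a triple bond between C9 and N3, a positive formal charge on N3 and a negative formal charge on O7. Its partner, identical in both members, is cyclobutanone, a four-membered carbon ring in which C8 carries the carbonyl oxygen O5. Two bonds form: C9-O5 and O7-C8. C9-N3 drops from a triple to a double bond, and O5-C8 drops to a single bond. No pair of bonded atoms comes apart. Each product holds a new ring of five atoms, C9, N3, O7, C8 and O5, and carries no formal charges. C8 belongs to this ring and to the four-membered carbon ring, a spiro centre. C9 bears the hydrogen atom in the hydrogen member's product and the vinyl group, its double bond intact, in the vinyl member's product.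

Which barrier is the lower is said only for gaps over 1.0 kcal/mol; every barrier below is an electronic energy in the gas phase; no structure is optimised anew for either level: the geometries are those of B3LYP-D3(BJ)/def2-SVP; either member's barrier starts from the separated molecules. The hydrogen member's barrier stands at 19.1 kcal/mol and the vinyl member's at 15.2 kcal/mol at M06-2X/def2-TZVP; the gap is 3.9 kcal/mol, and the lower barrier is the vinyl member's. At ωB97M-V/def2-TZVP, the hydrogen member has a barrier of 16.4 kcal/mol and the vinyl member one of 12.0 kcal/mol; between the two lies a gap of 4.4 kcal/mol, the vinyl member being the lower. Going from M06-2X/def2-TZVP to ωB97M-V/def2-TZVP, the barrier of the hydrogen member moves by -2.7 kcal/mol, that of the vinyl member by -3.2 kcal/mol: the gap (the vinyl member's barrier less the hydrogen member's) goes from -3.9 kcal/mol to -4.4 kcal/mol and so moves by 0.5 kcal/mol. For the 41 pairs counted in this class, which 41 reactions make up, barriers move by 3.0 kcal/mol in the median, gaps by 0.7 kcal/mol, each taken without its sign; in eight of ten pairs the gap moves by 0.8 kcal/mol at most; among the 33 pairs with a called gap at M06-2X/def2-TZVP the order is the same at ωB97M-V/def2-TZVP for 33, the other way round for none and too close to call for none; the count holds this pair too. When a further pair of the class is taken up, the gap at ωB97M-V/def2-TZVP is usually found within 0.8 kcal/mol of the gap at M06-2X/def2-TZVP; the barriers themselves move at least twice as far: 3.0 kcal/mol in the median against 0.7 kcal/mol; the 0.8 kcal/mol comes from the spread of the gaps' moves and holds nothing of the error of either level. This pair's gap moves by 0.5 kcal/mol, within the 0.8 kcal/mol that eight of ten keep; the vinyl member has the lower barrier at M06-2X/def2-TZVP and at ωB97M-V/def2-TZVP alike: the order holds.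

How often such an estimate holds was counted on some computed cases of the class; for further cases it may hold less often.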